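What sits where, as drawn: `CC/[C:8](=[CH:1]/[CH:9]=[N:6]/C)[O:4][SiH:3](C)C>>CC[C:8](/[CH:1]=[CH:9]\[N:6](C)[SiH:3](C)C)=[O:4]`. On the left, C8 carries an ethyl group as well as O4, and O4 carries the silyl group, which is Si3 with its one hydrogen and two methyl groups. At the other end of the chain, N6 carries a methyl group, and Si3 has no bond to it yet. As drawn, from left to right, this step is a 1,5-shift of a silyl group from oxygen to nitrogen. The left-hand molecule is an open chain running O4, C8, C1, C9, N6, with double bonds at C1-C8 and N6-C9, and O4 and C9 are drawn on the same side of C1-C8. The right-hand molecule is an open-chain ketone: C8 is the carbonyl carbon, still with its ethyl group, and N6 is now a neutral amine nitrogen carrying the methyl and silyl groups. The new bond on the product side is N6-Si3, and the bond that is gone is O4-Si3. In the drawing, C8-O4 rises to a double bond and C1-C8 drops to a single bond. C9-C1 rises to a double bond and N6-C9 drops to a single bond. On the right, C8 and N6 are drawn cis across C9-C1. Everything here is at B3LYP-D3(BJ)/def2-SVP in the gas phase, the geometries and harmonic frequencies too; throughout this class one molecule becomes another; both reaction energies are taken between the reactant and the product, each at its lowest located minimum, the reactant side's energy being taken off the product side's. This step's reaction energy is -1.5 kcal/mol in electronic energy and -1.0 kcal/mol with zero-point energy: a correction of +0.5 kcal/mol. Zero-point energy is what vibrations hold even at absolute zero; no molecule is gained or lost here, so the correction reflects stiffer or softer vibrations, not more or fewer of them. Class aside, over 14,077 computed steps in which one molecule becomes another, none larger than 26 non-hydrogen atoms, the middle one of the corrections is 0.0 kcal/mol; four in five stay between -0.9 kcal/mol and +1.8 kcal/mol; without a class to go by, the estimate is the electronic reaction energy itself, give or take 1.8 kcal/mol. For the 66 steps counted in this class alone the correction has a median of +0.7 kcal/mol and spans +0.3 kcal/mol to +1.0 kcal/mol in four cases of five; this step lies inside that range. With the class known, add 0.7 kcal/mol to a further step's electronic reaction energy to get the one with zero-point energy, with a margin of 0.4 kcal/mol (how far that range reaches from its median); neither margin says how accurate a reaction energy is at this level: each measures the spread of the correction. On this step the coarser rule adds nothing: -1.5 kcal/mol against -1.0 kcal/mol computed, 0.5 kcal/mol apart, inside the coarser rule's margin of 1.8 kcal/mol. The class's rule yields -1.5 kcal/mol plus 0.7 kcal/mol, that is -0.8 kcal/mol, and leaves 0.2 kcal/mol to the computed -1.0 kcal/mol: inside the class's margin of 0.4 kcal/mol; on this step the class's rule is the closer of the two.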